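The bonds to be made and broken carry their atom labels in the reaction as drawn: `CCOC(=O)Cn1cc([C@@H](c2ccc3ccccc3c2)[OH:1])nn1.CN(C)c1cc[n+:3]([C:4](C)=O)cc1.C[C:9](=O)[O-:8]>>CCOC(=O)Cn1cc([C@@H](c2ccc3ccccc3c2)[O:1][C:4](C)=O)nn1.C[C:9](=O)[OH:8].CN(C)c1cc[n:3]cc1`. O1-C4 and H1-O8 form; C4-N3 and O1-H1 break. The change drawn is an acyl transfer from an acyl pyridinium ion to an alcohol, with a carboxylate taking the proton.

Which groups sit on the reacting atoms? O1 is the hydroxyl oxygen of the substrate, on a carbon that also bears a naphthalene ring and a triazole ring. C4 is the carbonyl carbon of the acetyl group in the acetyl dimethylaminopyridinium, bonded to the ring nitrogen N3, which carries the formal positive charge; a dimethylamino group stands on the ring carbon opposite N3. O8 is an oxygen of the acetate, joined to C9, and the acetate bears the formal negative charge.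

How long are the reacting bonds at the transition state, and where does H1 stand between O1 and O8? For the bonds that break, the calculation gives C4-N3 of length 1.46 Å in the path's first minimum and O1-H1 at 1.01 Å in the path's first minimum. For the bonds that form, the optimised structures give O1-C4 at 1.36 Å in the path's last minimum and H1-O8 at 0.98 Å at the path's end. The geometry between these two has O1-C4 measuring 1.85 Å and H1-O8 at 1.05 Å and C4-N3 at 1.55 Å and O1-H1 at 1.45 Å in the transition state.

Next comes the bonding in that same geometry. Here the bond orders are Wiberg values, computed with GFN2-xTB. What do the two bonds on C4 show? The calculation shows O1-C4 with a bond order of 0.43 at the saddle point and C4-N3 with a bond order of 0.79. And the two bonds on H1? Here the computed values are H1-O8 with a bond order of 0.66 and O1-H1 with a bond order of 0.17. Within the acetate, the same structure has C9-O8 with a bond order of 1.24.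

How high is this step, and where does it come out? For the energies, barriers are counted from the reactant-side minimum, in gas-phase electronic energy; at the reactant end the molecules lie together as one complex. A neural network potential named OrbMol v2 produced coordinates and energies. The potential was fitted to ωB97M-V/def2-TZVPD. Each electronic energy holds a correction from a small network trained on related steps at the potential's target DFT level. For this step the calculation yields a 10.1 kcal/mol barrier. On the side of the products stands a -15.3 kcal/mol reaction energy, from one end of the path to the other, the products staying together as one complex. A single conformer and arrangement of the partners was followed, and a lower one may exist. Zero-point energy is not part of the electronic energies, and a hydrogen moves in this step. The path ends with the pyridine off the carbon, and a shallow adduct in between cannot be ruled out at the reference level.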